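Which groups sit on or next to the reacting atoms of `[F:4][C:8][F:3].CC(C)(c1cccc(C#N)c1)[C:6]#[CH:5]>>CC(C)(c1cccc(C#N)c1)[C:6]1=[CH:5][C@@:8]1([F:4])[F:3]`?

C8 is the carbene carbon of `[F:4][C:8][F:3]`, and it carries two fluorine atoms, F3 and F4, and nothing else. In `[CH:5]#[C:6]C(C)(C)c1cccc(C#N)c1` the reacting atoms are the two alkyne carbons. C5 is the terminal one and bears one hydrogen. C6 is the internal one and bears a quaternary carbon. That quaternary carbon holds two methyl groups and a benzene ring, and the ring has a cyano group meta to the point of attachment. The benzene ring is joined to the quaternary carbon, and C6 has no direct bond to it.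

As drawn, from left to right, this step is an addition of a singlet carbene to an alkyne (a cyclopropene forms).

Which bonds change between these atoms? Two bonds form, C8-C5 and C8-C6, and both of them end on C8. C5-C6 goes from a triple bond to a double bond. The bonds C8-F3 and C8-F4 stand in both drawings, as single bonds. The methyl groups, the benzene ring and the cyano group take no part in any drawn bond change. No atom carries a formal charge on either side of the drawing.

What is new in `CC(C)([C:6]1=[CH:5][C:8]1([F:4])[F:3])c1cccc(C#N)c1`? It holds a three-membered ring of C5, C6 and C8, with a double bond in the ring between C5 and C6. C8 is now a ring carbon bearing both fluorine atoms, C5 bears its hydrogen, and C6 bears the quaternary carbon.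

The geometries come from B3LYP-D3(BJ)/def2-SVP; the barriers, electronic energies in the gas phase, count from the separated molecules. At B3LYP-D3(BJ)/def2-SVP this step's barrier is 3.8 kcal/mol, at ωB97M-V/def2-TZVP 11.1 kcal/mol: a move by +7.3 kcal/mol. Its class, 30 steps computed alike, has a median of +6.7 kcal/mol for that change, with eight of ten from +5.7 kcal/mol to +7.3 kcal/mol: this step lies at the upper edge of that span. A next step of this class computed alike: its barrier at B3LYP-D3(BJ)/def2-SVP plus the class's median, give or take 1.0 kcal/mol, is what to expect at ωB97M-V/def2-TZVP: it held in eight of ten or more of these steps. For this step the sum is 10.5 kcal/mol and the barrier at ωB97M-V/def2-TZVP 11.1 kcal/mol: 0.6 kcal/mol apart, within the allowance; without the median added the miss is 7.3 kcal/mol; this step is itself among the 30 steps counted.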